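Good morning, everyone; here is the case on the board today: `C[C:6](=[O:7])[C:5](c1ccco1)=[C:4]=[O:3].FC(F)(F)[CH:9]=[O:2]>>C[C:6]1=[C:5](c2ccco2)[C:4](=[O:3])[O:2][C@@H:9](C(F)(F)F)[O:7]1`. What did the forecaster fix on when these structures came up? The forecaster reasoned that the ketene carbon C4 would be a strong electrophile. The forecaster argued that O2 could reach that carbon with ease.

As drawn, from left to right, this step is a [4+2] cycloaddition of an alpha-oxoketene with a carbonyl compound to a 1,3-dioxin-4-one. Partner A is `C[C:6](=[O:7])[C:5](=[C:4]=[O:3])c1ccco1`, which bears O3, C4, C5, C6 and O7, and partner B is `[O:2]=[CH:9]C(F)(F)F`, which bears O2 and C9.

You can read the rest off the drawing. C5 carries the furyl group, C6 carries the methyl group, and C9 carries the trifluoromethyl group. Two bonds form, O7-C9 and C4-O2. O7-C6, C5-C4 and C9-O2 each drop to a single bond, and C6-C5 rises to a double bond. The product on the right has a six-membered ring.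

Now back to the forecast. The furyl group on C5 should make C4 a little less electrophilic and should raise the barrier slightly. The trifluoromethyl group should make C9 a strong electrophile, and that should more than compensate. The forecaster judged the barrier from that balance. And the two contacts at the saddle point? The forecaster expected C4-O2 to be the shorter of the two, pulled in by the electrophilic ketene carbon. It expected O7-C9 to stay the longer one despite the activated C9. The forecaster assumed a strongly exothermic step with both forming bonds still stretched, and it concluded that the transition state would be central.

Now open the calculation. How many stages does the path have? The path has a single stage. At its saddle point you find a single imaginary frequency of 169i cm-1.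

Take the contact from O7 to C9. The optimised structure has O7-C9 measuring 2.04 Å at the transition state. The forecast of 2.15 Å for O7-C9 came out 0.11 Å too long, which counts as a hit. For C4-O2 you read C4-O2 measuring 2.16 Å. The forecast of 1.85 Å for C4-O2 came out 0.31 Å too short. The forecast that C4-O2 would be the shorter of the two contacts does not hold: O7-C9 is the shorter. What do those contacts become in the finished ring? Compare O7-C9 measuring 1.40 Å at the product end of the path and C4-O2 measuring 1.38 Å.

Next, the bond orders. By bond order is meant the Wiberg bond order in the IAO basis, by charge the IAO charge, at B3LYP-D3(BJ)/def2-SVP. Among the bonds present in the reactants, the transition state shows a C6-C5 bond order of 1.16 at the transition state, an O7-C6 bond order of 1.62 and a C5-C4 bond order of 1.41. Two further bonds show a C9-O2 bond order of 1.69 and a C4-O3 bond order of 2.11. For the new bonds, the bond order of C4-O2 at the transition state, 0.16, is smaller than that of O7-C9, 0.25. O7-C9 has made 23% of its change in bond order at the transition state, and C4-O2 has made 16% of its change in bond order. On average the two forming bonds stand at 20% of their change in bond order. Where on the path does that place the saddle point? The blind forecast that the transition state would be central does not hold: the transition state is early.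

What about charge passing between the partners? The gap from the HOMO of partner A to the LUMO of partner B at B3LYP-D3(BJ)/def2-SVP, 4.2 eV, is smaller than the gap from the HOMO of partner B to the LUMO of partner A at B3LYP-D3(BJ)/def2-SVP, 6.6 eV. Partner A has given up 0.08 e of charge at the transition state, and partner B has taken up 0.08 e of charge at the transition state. On O7 you can set a charge of -0.47 e on O7 at the reactant end of the path beside a charge of -0.40 e on O7 at the transition state. For O2 the pair is a charge of -0.35 e on O2 at the reactant end of the path and a charge of -0.41 e on O2 at the transition state.

You are ready for the energies. Unless something else is named, an energy here is an electronic energy at B3LYP-D3(BJ)/def2-TZVP on geometries from B3LYP-D3(BJ)/def2-SVP in the gas phase, and a barrier is counted from the separated molecules. What does each partner pay to take up its shape? The electronic distortion energy of partner A at B3LYP-D3(BJ)/def2-SVP in the gas phase, 11.8 kcal/mol, is larger than that of partner B, 3.7 kcal/mol. Once the two shapes meet, the calculation has an electronic interaction energy of -16.1 kcal/mol between the two distorted partners at the transition state at B3LYP-D3(BJ)/def2-SVP in the gas phase. And the whole step, from one side to the other? Here you have a reaction energy in electronic energy between the separate, relaxed molecules of the two sides at B3LYP-D3(BJ)/def2-TZVP//B3LYP-D3(BJ)/def2-SVP in the gas phase that comes to -29.4 kcal/mol.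

How high is the pass itself? The calculation gives a barrier in electronic energy above the separated molecules at B3LYP-D3(BJ)/def2-TZVP//B3LYP-D3(BJ)/def2-SVP in the gas phase that comes to 3.5 kcal/mol. The blind forecast of 11.0 kcal/mol for the barrier in electronic energy above the separated molecules at B3LYP-D3(BJ)/def2-TZVP//B3LYP-D3(BJ)/def2-SVP in the gas phase came out 7.5 kcal/mol too high. With the geometries unchanged, a better level, ωB97M-V/def2-TZVP, gives this step a reaction energy of -36.0 kcal/mol.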